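What is the barrier of this step at each of two kinds of calculation, where does the step stand among its like, and what is to be allowed for on a next step of its class?

In `O=[C:2]=[O:6].C=C[CH:8](C)[NH2:7]>>O=[CH:2][OH:6].[H]/[N:7]=[C:8](/C)C=C`, the reacting carbon C8 of the primary amine bears a methyl group and a vinyl group beside H8, N7 bears H7 and a further hydrogen, and C2 of carbon dioxide bears O6 and a second oxygen. What changes in this step is this: a carbon-hydrogen bond forms, a hydrogen-oxygen bond forms, a carbon-hydrogen bond breaks, a hydrogen-nitrogen bond breaks, a carbon-nitrogen single bond becomes a double bond and a carbon-oxygen double bond becomes a single bond; the class of this step holds steps that start from two molecules, taken from a public data set and computed anew, that share one pattern of such changes with it. The class takes in which changing bonds share an atom and leaves out all else in a structure; in size the members go up to 9 non-hydrogen atoms.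

Two hydrogen atoms pass from the amine to carbon dioxide. H8 comes off carbon: C8-H8 breaks and C2-H8 forms. H7 comes off nitrogen: N7-H7 breaks and O6-H7 forms. At the saddle point C2, O6, H7, N7, C8 and H8 make up a ring of six atoms. C8-N7 rises to a double bond and C2-O6 drops to a single bond. The products are formic acid, with H8 new on C2 and H7 new on O6, and an imine, whose C8 has lost its hydrogen and whose N7 bears one hydrogen; the new double bond at C8 stands right next to the vinyl group.

On geometries from B3LYP-D3(BJ)/def2-SVP throughout: electronic energies in the gas phase, with barriers from the separated molecules. From B3LYP-D3(BJ)/def2-SVP to ωB97M-V/def2-TZVP this step's barrier goes from 36.6 kcal/mol to 47.4 kcal/mol: by +10.8 kcal/mol. That move has a median of +9.7 kcal/mol in its class (47 steps computed alike) and runs from +8.6 kcal/mol to +10.5 kcal/mol in eight of ten: this step lies over the upper end of that span. The barrier at ωB97M-V/def2-TZVP of a next step computed alike is estimated by its barrier at B3LYP-D3(BJ)/def2-SVP with the class's median added, give or take 1.1 kcal/mol: it held in eight of ten or more of these steps. With nothing added this step's barriers at B3LYP-D3(BJ)/def2-SVP and at ωB97M-V/def2-TZVP lie 10.8 kcal/mol apart; adding the median gives 46.3 kcal/mol and leaves 1.1 kcal/mol: within the allowance; that allowance is the span's longer side from the median: a step can lie beyond the end nearer the median and within the allowance. This step belongs to the 47 steps counted.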